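Exam question: on the way from `[N-]=[N+]=NC(=O)c1ccoc1` to `N#N` and `O=C=Nc1ccoc1`, which bonds change, where does the transition state lie, how high is the barrier, and in what sequence do the bonds change?

The labelled reaction is `O=[C:9]([N:5]=[N+:3]=[N-:2])[c:7]1ccoc1>>[N:2]#[N:3].O=[C:9]=[N:5][c:7]1ccoc1`. The reactant carries a carbonyl group at C9. C9 is bonded to its oxygen atom, to the ring carbon C7 and to N5, the inner nitrogen of an azide chain. That chain runs N5, N3, N2, with a formal positive charge on N3 and a formal negative charge on N2. The ring is five-membered and holds one oxygen atom. Both ring neighbours of C7 are carbon atoms.

Now compare the two sides as drawn. On the right, N3 and N2 stand apart as `[N:2]#[N:3]`, and N5 in `O=[C:9]=[N:5][c:7]1ccoc1` is bonded to both C7 and C9. Reading off the differences, C7-N5 forms, C7-C9 breaks and N5-N3 breaks. C9-N5 rises to a double bond. N3-N2 is drawn double on the left and triple on the right. The ring carbon C7 therefore exchanges its partner, C9 on the left for N5 on the right.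

The step drawn here, read from left to right, is a Curtius rearrangement.

Several matters stay open at this stage. How many stages does the path have? Where on it does the transition state lie? Which of the breaking and forming bonds has come furthest there? How high is the barrier? Do the bonds change together or one after the other?

Two conventions apply from here on. Energies are given in electronic energy at B3LYP-D3(BJ)/def2-SVP in the gas phase, unless something else is named, and a barrier is counted from the minimum at the reactant end of the path. Also, the bond orders are of Wiberg's kind, in the IAO basis.

The answer starts with the shape of the path. The path has a single stage. Next comes the position of the saddle point. The transition state comes at 25% of the stretch of the path in which the bonds change. Judged by how far the bond changes have come, the transition state is early.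

In the structure at that saddle point, the three bonds to inspect are C7-N5, C7-C9 and N5-N3. At 25% of the stretch of the path in which the bonds change the electronic energy at B3LYP-D3(BJ)/def2-SVP in the gas phase is 40.7 kcal/mol above the minimum at the reactant end of the path, with C7-N5 at 2.10 Å (bond order 0.19), C7-C9 at 1.53 Å (0.84), N5-N3 at 1.81 Å (0.47).

Which of these three has come furthest at this structure? N5-N3 is further along than C7-N5 at the transition state. At the transition state, C7-C9 is less advanced than N5-N3. For the remaining pair, at the transition state, C7-C9 and C7-N5 are about equally far along.

How high is the barrier? The calculation assigns the step a barrier in electronic energy above the minimum at the reactant end of the path at B3LYP-D3(BJ)/def2-SVP in the gas phase that comes to 40.7 kcal/mol. Beside it stands a barrier in electronic energy above the minimum at the reactant end of the path at ωB97M-V/def2-TZVP//B3LYP-D3(BJ)/def2-SVP in the gas phase that comes to 31.3 kcal/mol.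

The question of sequence concerns the whole stretch and goes beyond this one structure. Along the path C7-N5 lags behind N5-N3, and Along the path N5-N3 changes before C7-C9. Each breaking or forming bond also has its own midpoint on the stretch. N5-N3 is half changed at 17% of the stretch of the path in which the bonds change. C7-N5 is half changed at 49% of that stretch. C7-C9 is half changed at 52% of that stretch.

What remains to inspect is the ring carbon C7 with its two bonds, and the distance between N5 and N3, at a point beyond these midpoints. At 77% of the stretch of the path in which the bonds change the electronic energy at B3LYP-D3(BJ)/def2-SVP in the gas phase is 6.5 kcal/mol below the minimum at the reactant end of the path, with C7-N5 at 1.48 Å (bond order 0.88), C7-C9 at 1.89 Å (0.17), N5-N3 at 2.52 Å (0.01). The point at 77% of that stretch is not the path's end: its energy stands 37.2 kcal/mol above the minimum at the product end of the path. The whole path carries a reaction energy of -43.7 kcal/mol in electronic energy between the minima at the two ends of the path at B3LYP-D3(BJ)/def2-SVP in the gas phase. For steps of this kind the more reliable ωB97M-V/def2-TZVP puts the reaction energy about 8 kcal/mol lower than B3LYP-D3(BJ)/def2-SVP does, which would make it about -52 kcal/mol for this step.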